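The bonds I have to make and break stand in this drawing: `Cc1ccc[c:3]([C:6](=[O:1])[N-:9][N+:7](C)(C)C)c1>>Cc1ccc[c:3]([N:9]=[C:6]=[O:1])c1.C[N:7](C)C`. One bond forms: C3-N9. Two bonds break: C3-C6 and N9-N7. I check the atoms. C6 is the carbonyl carbon, bonded to O1, to the ring carbon C3 and to N9. N9 carries the negative charge, and its neighbour N7 carries the positive charge and three methyl groups. So the ring leaves C6 and lands on N9, while N7 departs with its methyl groups as a neutral amine. C6-N9 rises to a double bond. The charges are gone from the drawn product. The step drawn here, read from left to right, is a Curtius-type rearrangement of an N-acyl aminimide, the carbon group passing from the acyl carbon to nitrogen as the tertiary amine leaves.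

I take the saddle point and the minima on both sides as optimised at B3LYP-D3(BJ)/def2-SVP. Every other level here is a single point on those structures. I have three questions. How high is the saddle point? What does each other level make of it? How far does each differ from the geometry's own level?

Now I need an energy, and I fix the convention: the level is B3LYP-D3(BJ)/def2-SVP in the gas phase, the energies are given in electronic energy and a barrier is counted from the minimum at the reactant end of the path, unless something else is named. For the step in front of me, the calculation finds a 34.3 kcal/mol barrier in electronic energy above the minimum at the reactant end of the path at B3LYP-D3(BJ)/def2-SVP in the gas phase.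

I go through the single points by name. The opening one carries a 39.8 kcal/mol barrier in electronic energy above the minimum at the reactant end of the path at M06-2X/6-31G(d)//B3LYP-D3(BJ)/def2-SVP in the gas phase. I keep that name and change the basis set, and I get a 38.7 kcal/mol barrier in electronic energy above the minimum at the reactant end of the path at M06-2X/6-311+G(d,p)//B3LYP-D3(BJ)/def2-SVP in the gas phase. Then I turn to the other name, where I find a 39.7 kcal/mol barrier in electronic energy above the minimum at the reactant end of the path at ωB97X-D/def2-SVP//B3LYP-D3(BJ)/def2-SVP in the gas phase. Its partner with the other basis set carries a 36.8 kcal/mol barrier in electronic energy above the minimum at the reactant end of the path at ωB97X-D/6-311+G(d,p)//B3LYP-D3(BJ)/def2-SVP in the gas phase.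

Now the far end of the path, where the two products stand. The geometry's own level has a reaction energy that comes to -28.0 kcal/mol in electronic energy between the minima at the two ends of the path at B3LYP-D3(BJ)/def2-SVP in the gas phase. In the order I used above, I write down a reaction energy that comes to -21.8 kcal/mol in electronic energy between the minima at the two ends of the path at M06-2X/6-31G(d)//B3LYP-D3(BJ)/def2-SVP in the gas phase. Next stands a reaction energy that comes to -23.3 kcal/mol in electronic energy between the minima at the two ends of the path at M06-2X/6-311+G(d,p)//B3LYP-D3(BJ)/def2-SVP in the gas phase. Then I note a reaction energy that comes to -27.0 kcal/mol in electronic energy between the minima at the two ends of the path at ωB97X-D/def2-SVP//B3LYP-D3(BJ)/def2-SVP in the gas phase. The last of the four is a reaction energy that comes to -25.5 kcal/mol in electronic energy between the minima at the two ends of the path at ωB97X-D/6-311+G(d,p)//B3LYP-D3(BJ)/def2-SVP in the gas phase.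

Back to the barrier, to settle my third question, one level at a time. I open with the pairing I began with: set against B3LYP-D3(BJ)/def2-SVP, M06-2X/6-31G(d)//B3LYP-D3(BJ)/def2-SVP raises the barrier, counted from the minimum at the reactant end of the path, by 5.5 kcal/mol; both barriers are in electronic energy in the gas phase. I move on to its partner: set against B3LYP-D3(BJ)/def2-SVP, M06-2X/6-311+G(d,p)//B3LYP-D3(BJ)/def2-SVP raises the barrier, counted from the minimum at the reactant end of the path, by 4.4 kcal/mol; both barriers are in electronic energy in the gas phase. I take the third single point: set against B3LYP-D3(BJ)/def2-SVP, ωB97X-D/def2-SVP//B3LYP-D3(BJ)/def2-SVP raises the barrier, counted from the minimum at the reactant end of the path, by 5.4 kcal/mol; both barriers are in electronic energy in the gas phase. I end with the fourth: set against B3LYP-D3(BJ)/def2-SVP, ωB97X-D/6-311+G(d,p)//B3LYP-D3(BJ)/def2-SVP raises the barrier, counted from the minimum at the reactant end of the path, by 2.5 kcal/mol; both barriers are in electronic energy in the gas phase.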